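What takes place at the reacting atoms of `CC(=O)c1ccc(-c2ccc[c:4]([N+:6]#[C-:9])c2)cc1>>CC(=O)c1ccc(-c2ccc[c:4]([C:9]#[N:6])c2)cc1`, and what barrier does this step carry? The isocyano group sits on the ring carbon C4 through its nitrogen, N6, and both ring neighbours of C4 are carbons bearing hydrogen. The step drawn here, read from left to right, is a rearrangement of an isocyanide to a nitrile.

C4 belongs to a six-membered benzene ring. N6 carries a formal positive charge and is triple-bonded to the terminal atom C9, which carries a formal negative charge and bears neither hydrogen nor any other group. One of the two ring neighbours of C4 lies between C4 and the ring carbon that bears the second benzene ring. The isocyano group therefore stands meta to the single bond that joins the two rings. The second ring, also six-membered, carries an acetyl group para to that same single bond. The acetyl group, the link between the rings and all the ring hydrogens appear unchanged on both sides of the drawn reaction.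

Two bonds change: C4-C9 forms and C4-N6 breaks. The triple bond between N6 and C9 is drawn in both structures, and the same two atoms stay joined to each other throughout the drawn change. What differs is which of them is attached to C4. The product has a new cyano group on the ring: C4 now bears C9, N6 is the terminal atom, and neither atom carries a formal charge.

Geometries from B3LYP-D3(BJ)/def2-SVP; on them electronic energies in the gas phase, barriers from the reactant at its lowest located minimum. At B3LYP/def2-SVP this step's barrier is 41.9 kcal/mol, at B3LYP-D3(BJ)/def2-SVP 42.2 kcal/mol: a move by +0.3 kcal/mol. Eight of ten of the 192 steps of its class computed alike show a move between -0.1 kcal/mol and +0.4 kcal/mol, with a median of +0.2 kcal/mol: this step lies inside that span. Between B3LYP/def2-SVP and B3LYP-D3(BJ)/def2-SVP the class's median move is small, +0.2 kcal/mol: on a next step of this class computed alike it is the allowance that counts: 0.3 kcal/mol around the barrier at B3LYP/def2-SVP with the median added, as in eight of ten or more of these steps. Held against this step: the sum, 42.1 kcal/mol, lies 0.1 kcal/mol from the barrier at B3LYP-D3(BJ)/def2-SVP, 42.2 kcal/mol: inside the allowance.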